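Which bonds change in `C=C[N:4]=[N+:2]=[N-:9].COB(OC)[C:8]#[CH:7]>>C=C[n:4]1[n:2][n:9][c:8](B(OC)OC)[cH:7]1`, and where does the barrier of this step stand among steps of its class? The bonds to be made are N4-C7 and N9-C8. The step drawn here, read from left to right, is a 1,3-dipolar cycloaddition of an azide to an alkyne. The azide `C=C[N:4]=[N+:2]=[N-:9]` is a chain of three nitrogens, N4, N2 and N9, with a formal positive charge on the middle atom N2 and a formal negative charge on the terminal atom N9. N4 carries a vinyl group. The alkyne `COB(OC)[C:8]#[CH:7]` has its triple bond between C7 and C8: C7 is the terminal carbon and bears a hydrogen, and C8 bears a boron atom with two methoxy groups. No bond has to be broken outright: N4-N2, N2-N9 and C7-C8 each remain as a link of the product. The product `C=C[n:4]1[n:2][n:9][c:8](B(OC)OC)[cH:7]1` has a new five-membered triazole ring, closed by the two new bonds: N4 now bears the vinyl group and two ring bonds, C7 its hydrogen, C8 the boron group, and the formal charges are gone. Electronic energies in the gas phase, barriers from the complex of the two partners; both levels on geometries from B3LYP-D3(BJ)/def2-SVP. From B3LYP-D3(BJ)/def2-SVP to B3LYP-D3(BJ)/def2-TZVP this step's barrier goes from 18.3 kcal/mol to 20.3 kcal/mol: by +2.0 kcal/mol. The median move among 93 steps of its class computed alike is +1.9 kcal/mol; between +1.3 kcal/mol and +2.4 kcal/mol fall eight of ten moves: this step lies inside that span. What carries over to a next step computed alike is the barrier at B3LYP-D3(BJ)/def2-SVP plus the class's median, with an allowance of 0.6 kcal/mol, as an estimate of the barrier at B3LYP-D3(BJ)/def2-TZVP: the sum lay that near in eight of ten or more of the steps counted. With nothing added this step's barrier at B3LYP-D3(BJ)/def2-SVP lies 2.0 kcal/mol from the one at B3LYP-D3(BJ)/def2-TZVP; the class's median brings it to 20.2 kcal/mol, which is 0.1 kcal/mol off: within the allowance. This step belongs to the 93 steps counted.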